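Notes to self, the isothiazole closure. The reaction as drawn: `CCc1cccc([C:5]#[N+:7][S-:9])c1.Br[C:1]#[CH:6]>>CCc1cccc(-[c:5]2[n:7][s:9][c:1](Br)[cH:6]2)c1`. Start with the nitrile sulfide. C5 carries the aryl group, a benzene ring with an ethyl group meta to the point of attachment, and C5 is triple-bonded to N7. N7 bears a formal plus charge and is bonded to S9, which bears a formal minus charge and ends the chain. This partner therefore brings a run of three atoms, C5, N7 and S9, with carbon at one end and sulfur at the other. The other partner is a terminal alkyne with two carbons: C1 carries the bromine, C6 carries the hydrogen, and a triple bond joins them.

Now the product. It is an isothiazole, a ring of five atoms with nitrogen and sulfur side by side. Going round it from C5, the sequence is N7, S9, C1, C6 and back to C5. So C5-C6 forms, joining the carbon with the aryl group to the carbon with the hydrogen. S9-C1 forms as well, joining sulfur to the carbon with the bromine. N7 and S9 stay bonded to each other. The aryl group stays on C5, the bromine on C1 and the hydrogen on C6, and nothing changes in the ethyl group. No atom leaves: two molecules become one, and no bond is drawn as breaking. Neither triple bond survives in the drawing of the product, and neither formal charge appears there.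

Each number in a solvent rests on single points at the gas-phase geometries, in electronic energy at B3LYP-D3(BJ)/def2-SVP, and is set against the gas phase; the barrier is counted from the complex of the two partners; up to 0.5 kcal/mol counts as about the same. For this closure the calculation finds a barrier of 15.7 kcal/mol in the gas phase. For acetonitrile, the conductor-like model raises the barrier by 0.2 kcal/mol; SMD lowers it by 0.2 kcal/mol: both count as about the same as in the gas phase. For toluene, the conductor-like model raises the barrier by 0.1 kcal/mol; SMD lowers it by 0.1 kcal/mol: both count as about the same as in the gas phase. Acetonitrile and toluene leave the barrier about where the other does, 0.1 kcal/mol apart, both in the conductor-like model. By charge is meant the IAO charge. The labelled atoms are C5, N7 and S9 of the nitrile sulfide and C1 and C6 of the bromoalkyne as drawn: C5-C6 and S9-C1 form at them, and C5-N7 and C6-C1 are the two triple bonds that become ring bonds. Signs aside, the labelled atoms bear about as much charge at the transition state as at the reactant end of the path. Take 100 steps computed alike whose labelled atoms bear about as much charge, signs aside, at the transition state: acetonitrile in the conductor-like model lowers the barrier in 46 of them, leaves it about the same in 36 and raises it in 18; this step is among the 36 with about the same barrier; in SMD acetonitrile leaves this step's barrier about the same.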